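In `C[C@H:1](C1CC1)/[CH:3]=[CH:4]\[CH:2]=[CH2:8]>>C/[C:1](C1CC1)=[CH:3]/[CH:4]=[CH:2]\[CH3:8]`, the bond H1-C8 forms. The bond H1-C1 breaks. The step drawn here, read from left to right, is a [1,5]-sigmatropic hydrogen shift.

The reactant, `[CH2:8]=[CH:2]/[CH:4]=[CH:3]\[C@H:1](C)C1CC1`, is a neutral open-chain diene with no formal charge on any atom. Its reacting atoms form an unbranched chain of five carbons, in the order C1, C3, C4, C2, C8. Two double bonds lie in that chain, C3-C4 and C2-C8, and the single bonds C1-C3 and C4-C2 link them to the rest of it. C1, at one end, is a saturated carbon. It bears H1, a methyl group and a cyclopropyl group, and C3 is its fourth neighbour. These four substituents are all different, and C1 is drawn as a stereocentre. C3, C4 and C2 each carry one hydrogen. C8, at the other end, is a terminal methylene with two hydrogens and no other substituent. On the C3-C4 double bond, C1 and C2 are drawn cis to each other.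

H1 is bonded to C1 on the left of the arrow and to C8 on the right. The carbon skeleton stays as drawn, and no carbon-carbon bond forms or breaks outright. The four bonds of the chain exchange their orders: C1-C3 rises to a double bond, C4-C2 rises to a double bond, C3-C4 drops to a single bond and C2-C8 drops to a single bond. The three-membered ring of the cyclopropyl group is intact on both sides of the arrow, and none of its bonds is among those that change.

The product, `[CH3:8]/[CH:2]=[CH:4]\[CH:3]=[C:1](\C)C1CC1`, has new double bonds at C1-C3 and C4-C2. C1 now bears the methyl and cyclopropyl groups and no hydrogen, and it is no stereocentre. C8 is now a methyl group that holds the former H1, drawn cis to C3 on the C4-C2 double bond.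

Both barriers count from the reactant at its lowest located minimum, at B3LYP-D3(BJ)/def2-SVP, with geometries and harmonic frequencies of that level, as an ideal gas at 298.15 K and 1 atm; in this class one molecule passes through the saddle point. Added here are the changes in zero-point energy and thermal enthalpy and the entropy term, which is minus the temperature times the change in entropy. 34.3 kcal/mol in electronic energy, 33.2 kcal/mol in free energy: a correction of -1.1 kcal/mol. 610 reactions counted for the class: a median correction of -1.9 kcal/mol, four in five between -2.9 kcal/mol and -1.1 kcal/mol; here it lies at the upper end of that range. For a further reaction of the class: its electronic barrier less 1.9 kcal/mol, margin 1.0 kcal/mol: enough in at least four of five counted reactions. Here: 32.4 kcal/mol with the median correction, 33.2 kcal/mol by the calculation: 0.8 kcal/mol apart, inside the margin.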